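`COC[C:1]1=[C:6](C#N)[C@H:8]2O[C@@H:2]1[CH:7]=[CH:4]2`

How high is the barrier for this step, and which number should I call the barrier?

Start with the drawing. C1 carries a methoxymethyl group, C6 carries a cyano group, and a double bond joins C1 and C6. Beside them stand C2 and C8, the two bridgehead carbons, which share the oxygen bridge. Between those two runs a chain of C7 and C4, joined by the second double bond. Here is the whole step: `COC[C:1]1=[C:6](C#N)[C@H:8]2O[C@@H:2]1[CH:7]=[CH:4]2>>COC[C:1]#[C:6]C#N.o1[cH:8][cH:4][cH:7][cH:2]1`. The step drawn here, read from left to right, is a retro-Diels-Alder loss of an alkyne from a 7-oxanorbornadiene to a furan. Two bonds break, C8-C6 and C2-C1, and the oxygen with C8, C4, C7 and C2 is left as a five-membered furan ring.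

What would one expect from these structures alone? The forecaster reasoned that the rigid bicyclic frame would make this step comparatively easy. It reasoned that the furan ring would give back only a small amount of energy. The forecaster expected a step clearly uphill in electronic energy, and it thought that the release of the frame's tension would offset a good part of the bond cost.

Now to the calculation. What follows is electronic energy at ωB97M-V/def2-TZVP on geometries from B3LYP-D3(BJ)/def2-SVP in the gas phase wherever nothing else is named, with each barrier counted from the reactant at its lowest located minimum. For the saddle point it finds a 39.8 kcal/mol barrier in electronic energy above the reactant at its lowest located minimum at ωB97M-V/def2-TZVP//B3LYP-D3(BJ)/def2-SVP in the gas phase. The blind forecast of 30.0 kcal/mol for the barrier in electronic energy above the reactant at its lowest located minimum at ωB97M-V/def2-TZVP//B3LYP-D3(BJ)/def2-SVP in the gas phase came out 9.8 kcal/mol too low.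

Let us walk through the kinds of energy. Next comes a 37.5 kcal/mol barrier in electronic energy with zero-point energy above the reactant at its lowest located minimum at ωB97M-V/def2-TZVP//B3LYP-D3(BJ)/def2-SVP in the gas phase. Then stands a 38.0 kcal/mol barrier in enthalpy above the reactant at its lowest located minimum at ωB97M-V/def2-TZVP//B3LYP-D3(BJ)/def2-SVP in the gas phase. The free energy gives a 36.6 kcal/mol barrier in free energy (harmonic, 1 atm) above the reactant at its lowest located minimum at ωB97M-V/def2-TZVP//B3LYP-D3(BJ)/def2-SVP in the gas phase. Going from electronic energy to free energy (harmonic, 1 atm) at B3LYP-D3(BJ)/def2-SVP in the gas phase lowers the barrier, counted from the reactant at its lowest located minimum, by 3.2 kcal/mol.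

Treating low modes after Grimme means that each vibration's entropy lies between that of a harmonic oscillator and that of a free rotor, the softer the vibration the closer to the rotor, while zero-point energy and enthalpy stay harmonic. That treatment gives a 36.7 kcal/mol barrier in free energy (low modes after Grimme, 1 atm) above the reactant at its lowest located minimum at ωB97M-V/def2-TZVP//B3LYP-D3(BJ)/def2-SVP in the gas phase.

The standard state is the remaining choice. The harmonic form carries a 36.6 kcal/mol barrier in free energy (harmonic, 1 M) above the reactant at its lowest located minimum at ωB97M-V/def2-TZVP//B3LYP-D3(BJ)/def2-SVP in the gas phase. The low-mode form carries a 36.7 kcal/mol barrier in free energy (low modes after Grimme, 1 M) above the reactant at its lowest located minimum at ωB97M-V/def2-TZVP//B3LYP-D3(BJ)/def2-SVP in the gas phase.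

From where do we count? The reactant at its lowest located minimum has been our zero so far. The minimum at the reactant end of the path is a second zero, with a 38.3 kcal/mol barrier in electronic energy above the minimum at the reactant end of the path at ωB97M-V/def2-TZVP//B3LYP-D3(BJ)/def2-SVP in the gas phase.

Where does the step lead? The path ends with a reaction energy in electronic energy between the minima at the two ends of the path at ωB97M-V/def2-TZVP//B3LYP-D3(BJ)/def2-SVP in the gas phase that comes to 13.7 kcal/mol. The same ends show a reaction energy in electronic energy between the minima at the two ends of the path at B3LYP-D3(BJ)/def2-SVP in the gas phase that comes to 8.4 kcal/mol. Full separation brings a reaction energy in electronic energy between the separate, relaxed molecules of the two sides at ωB97M-V/def2-TZVP//B3LYP-D3(BJ)/def2-SVP in the gas phase that comes to 19.2 kcal/mol. The blind forecast of 12.0 kcal/mol for the reaction energy in electronic energy between the separate, relaxed molecules of the two sides at ωB97M-V/def2-TZVP//B3LYP-D3(BJ)/def2-SVP in the gas phase came out 7.2 kcal/mol too low.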